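Student: How does this vinyldiazo compound get from an open chain to a ring?

Tutor: How far has the one new bond come by the time the molecule stands at its saddle point? Let us start with the drawing and work towards that answer. Here is the reaction: `C[C:5](/[CH:1]=[CH:7]/c1c(F)c(F)c(F)c(F)c1F)=[N+:9]=[N-:2]>>C[C:5]1=[CH:1][C@@H:7](c2c(F)c(F)c(F)c(F)c2F)[N:2]=[N:9]1`

The step drawn here, read from left to right, is a 1,5-electrocyclisation of a vinyldiazo compound to a 3H-pyrazole.

Read the left side atom by atom. C5 bears the methyl group and is joined to C1 on one side and to N9 on the other. N9 and N2 make up the diazo unit, with the formal positive charge on N9 and the formal negative charge on N2. C1 is double-bonded to C7, and C7 bears one hydrogen and the pentafluorophenyl group. The chain runs N2, N9, C5, C1, C7, so joining its two ends closes a ring. The product on the right holds a five-membered ring.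

Now compare the two sides. C7-N2 forms. C1-C5 rises to a double bond, and C7-C1 and C5-N9 each drop to a single bond. That leaves three questions. How long is the new contact at the saddle point? How far have the bonds along the chain moved? Do the two atoms that meet change their charges on the way?

Take the distance. The optimised saddle point has a C7-N2 distance of 2.25 Å at the transition state, and the ring has a C7-N2 distance of 1.49 Å at the product end of the path.

Now the bonding. Note that charges are IAO charges and bond orders are Wiberg bond orders in the IAO basis, at B3LYP-D3(BJ)/def2-SVP. The new link appears as C7-N2 with a bond order of 0.38 at the transition state. C7-N2 stands at 34% of its change in bond order. Along the chain the structure has C1-C5 with a bond order of 1.50, C7-C1 with a bond order of 1.32 and N9-N2 with a bond order of 2.15.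

Next, the charges on the meeting atoms. The nitrogen end goes from N2 with a charge of -0.11 e at the reactant end of the path to N2 with a charge of -0.08 e at the transition state. The carbon end goes from C7 with a charge of -0.19 e at the reactant end of the path to C7 with a charge of -0.20 e at the transition state.

Where, then, does the saddle point lie between the two ends, and how does the path run? This is an early transition state, and along the path the bonds change in one stage.

How high is the climb? For the energies, here the level is B3LYP-D3(BJ)/def2-TZVP//B3LYP-D3(BJ)/def2-SVP in the gas phase, energies are told in free energy (low modes after Grimme, 1 atm) and a barrier is measured from the minimum at the reactant end of the path, save where something else is named. The calculation gives a barrier that comes to 22.0 kcal/mol above the minimum at the reactant end of the path, in free energy (low modes after Grimme, 1 atm) at B3LYP-D3(BJ)/def2-TZVP//B3LYP-D3(BJ)/def2-SVP in the gas phase.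

Does a surrounding medium move that figure? In one computed case, the barrier, counted from the minimum at the reactant end of the path, moves by 0.6 kcal/mol on the way from the gas phase into the SMD (solvation model based on density) continuum model of acetonitrile, at B3LYP-D3(BJ)/def2-SVP, in electronic energy: the two values count as about the same.

Where does the step end? It closes with a 0.5 kcal/mol reaction energy between the minima at the two ends of the path, in free energy (low modes after Grimme, 1 atm) at B3LYP-D3(BJ)/def2-TZVP//B3LYP-D3(BJ)/def2-SVP in the gas phase. For steps of this kind the more reliable ωB97M-V/def2-TZVP puts the reaction energy about 10 kcal/mol lower than B3LYP-D3(BJ)/def2-TZVP does, which would make it about -10 kcal/mol in free energy for this step. In free energy the path therefore ends below its start, not above.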